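Acetyl member: `[cH:6]1[cH:7][n:10][n:9][cH:8][n:2]1.CC(=O)[C:5](C)=[CH2:11]>>CC(=O)[C@:5]1(C)[C@@H:8]2[N:9]=[N:10][C@@H:7]([CH:6]=[N:2]2)[CH2:11]1`. Ethoxy member: `[cH:6]1[cH:7][n:10][n:9][cH:8][n:2]1.CCO[C:5](C)=[CH2:11]>>CCO[C@:5]1(C)[C@@H:8]2[N:9]=[N:10][C@@H:7]([CH:6]=[N:2]2)[CH2:11]1`. Taken from left to right as drawn, each of the two reactions is a Diels-Alder reaction of an azine with an alkene or allene.

One swap separates the two: the acetyl member carries an acetyl group on C5, bound through its carbonyl carbon, and the ethoxy member carries an ethoxy group there, bound through its oxygen. Left-hand side, both members: a six-membered ring of N2, N9 and N10 with C6, C7 and C8, plus a separate alkene, C5 doubly bonded to the methylene carbon C11. Right-hand side, both members: one bicyclic molecule with bridgeheads C7 and C8, joined by three two-atom bridges: C6-N2, N10-N9 and C11-C5. Two bonds form, C7-C11 and C8-C5. C11-C5 drops to a single bond. Inside the old ring, N10-N9 rises to a double bond and C6-N2 does too, while C7-N10, N9-C8, C6-C7 and C8-N2 drop to single bonds. No bond is gone outright. The swapped group sits directly on C5, an atom whose bonds change: on the left an alkene carbon, on the right a ring carbon bonded to C8 and C11.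

The same structures, those optimised at B3LYP-D3(BJ)/def2-SVP, are used at both levels; for both members the reaction energy is taken between the separate, relaxed molecules of the two sides, right-hand side less left-hand side; the reaction energies compared are electronic ones, for the gas phase; reaction energies are ranked with their signs, the more negative being the lower, and not ranked at 1.0 kcal/mol or less apart. At B3LYP/def2-SVP the reaction energy of the acetyl member is -2.0 kcal/mol and that of the ethoxy member 1.0 kcal/mol: a difference of 3.0 kcal/mol, and the acetyl member lies lower. Taken at B3LYP-D3(BJ)/def2-SVP, the reaction energy is -12.2 kcal/mol in the acetyl member's case and -8.5 kcal/mol in the ethoxy member's, so that the acetyl member lies 3.7 kcal/mol lower. Subtracting the acetyl member's reaction energy from the ethoxy member's gives the energy of a formal exchange: the ethoxy member's reaction forwards, the acetyl member's backwards. From B3LYP/def2-SVP to B3LYP-D3(BJ)/def2-SVP, -10.2 kcal/mol is the shift of the acetyl member's reaction energy and -9.5 kcal/mol that of the ethoxy member's; with its sign, the difference is +3.0 kcal/mol before and +3.7 kcal/mol after the change, 0.7 kcal/mol apart. In this class, where 319 pairs of 277 reactions are counted, one reaction energy shifts by 10.3 kcal/mol and a pair's difference by 1.0 kcal/mol (median sizes); in eight pairs out of ten the difference changes by 2.0 kcal/mol at most; of 261 pairs with a lower member at B3LYP/def2-SVP, that member is still the lower at B3LYP-D3(BJ)/def2-SVP in 209, the other one in 1, and the call is too close in 51; this pair is one of the pairs counted for the class. Looking ahead to the next pair of this class, carry the difference at B3LYP/def2-SVP over unchanged; eight times out of ten the difference at B3LYP-D3(BJ)/def2-SVP lies within 2.0 kcal/mol of that; the lower member stays the lower in 209 of 261 pairs that can be ranked; single reaction energies are shifted at least twice as much, 10.3 kcal/mol against 1.0 kcal/mol in the median; the counts compare one setting with the other and give no verdict on either level. Carried over unchanged, this pair's difference would be off by 0.7 kcal/mol, within the 2.0 kcal/mol allowed; the acetyl member stays the lower member, at B3LYP/def2-SVP and at B3LYP-D3(BJ)/def2-SVP.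

How often such an estimate holds was counted on some computed cases of the class; for further cases it may hold less often.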